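`N#C[C:2]#[N+:7][O-:6].O=C1C=C(Br)C(=O)[CH:4]=[CH:8]1`

Two bonds have to be made, C2-C8 and O6-C4, and no bond breaks outright: C8-C4 drops to a single bond, and C2-N7 drops to a double bond. The whole change is written `N#C[C:2]#[N+:7][O-:6].O=C1C=C(Br)C(=O)[CH:4]=[CH:8]1>>N#C[C:2]1=[N:7][O:6][C@H:4]2C(=O)C(Br)=CC(=O)[C@@H:8]12`. The molecule `N#C[C:2]#[N+:7][O-:6]` is an open chain of five heavy atoms: a terminal nitrogen triple-bonded to a carbon, that carbon joined to C2, C2 triple-bonded to N7, and N7 joined to O6. N7 carries a formal positive charge and O6 a formal negative charge. The two ends that react are C2 and O6, on either side of N7, and the one substituent on this unit is the cyano group on C2. The molecule `O=C1[CH:8]=[CH:4]C(=O)C(Br)=C1` is a bromine-substituted benzoquinone: a six-membered carbon ring with two carbonyl groups opposite each other and two ring carbon-carbon double bonds. C4 and C8 are the two ends of one of these double bonds, and each carries one hydrogen and is bonded to a carbonyl carbon. The carbonyl carbon beside C4 has the bromine-bearing carbon as its other ring neighbour. The carbonyl carbon beside C8 has the remaining hydrogen-bearing alkene carbon as its other ring neighbour. The product, `N#C[C:2]1=[N:7][O:6][C@H:4]2C(=O)C(Br)=CC(=O)[C@@H:8]12`, has two fused rings. C2, N7, O6, C4 and C8 make up a five-membered ring, which holds a carbon-nitrogen double bond between C2 and N7 and has its oxygen, O6, bonded to N7 and C4. This ring shares the edge between C4 and C8 with the six-membered carbon ring. The cyano group stays on C2, now a ring carbon. Both carbonyl groups stay in the six-membered ring, and the bromine stays on its alkene carbon, in the one carbon-carbon double bond left in that ring. C4 and C8 each keep their hydrogen and are drawn as stereocentres. A card of this reaction's class is counted over 54 reactions that we have computed ourselves, each with a path that joins its two ends; each is, as drawn, a 1,3-dipolar cycloaddition of a nitrile oxide to an alkene; all of them pair a nitrile oxide with a doubly activated cyclic alkene; the same holds of this reaction, which is not one of them. The level is ωB97M-V/def2-TZVP//B3LYP-D3(BJ)/def2-SVP in the gas phase, the energies are electronic, and a barrier counts from the separated molecules. On the card the middle eight tenths of the barriers run from 5.1 kcal/mol to 12.6 kcal/mol, around a median of 7.4 kcal/mol: that median is the estimate for this reaction. How far such an estimate carries, the members show: left out in turn and given the median of the others, they are missed by 2.3 kcal/mol on the mean; for 56% of them the estimate lies within two kcal/mol. Calculated, this reaction's barrier is 12.8 kcal/mol. That lies over the upper end of the span of the card's middle eight tenths. The estimate came out 5.4 kcal/mol too low, a miss larger than the card's mean error of 2.3 kcal/mol. At the saddle point, for C2-C8 the card's middle eight tenths run from 2.11 Å to 2.24 Å; the median of all, 2.16 Å, is the estimate; the calculated length, 2.17 Å, lies 0.01 Å from it; for O6-C4 the card's middle eight tenths run from 2.20 Å to 2.38 Å; the median of all, 2.29 Å, is the estimate; the calculated length, 2.31 Å, lies 0.02 Å from it. O6-C4 is the longer of the two forming bonds in the card's estimate and in the calculation alike. As judged by how far its bonds have changed, the saddle point is early.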